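In `O=C[C:2]1=[C:8](c2ccccc2)[C@@H:6]2CC[C@H:9]1[C:5]2=[O:7]>>O=C[C:2]1=[CH:9]CC[CH:6]=[C:8]1c1ccccc1.[C-:5]#[O+:7]`, the carbonyl carbon C5, double-bonded to O7, forms a one-carbon bridge and is attached to C6 and to C9. C6 is bonded to C8, which carries the phenyl group. C9 is bonded to C2, which carries the formyl group. C2 and C8 are joined by a double bond. Two methylene groups complete a six-membered ring.

What happens to these bonds? As drawn, from left to right, this step is a cheletropic loss of carbon monoxide from a cyclic ketone to a diene. C6-C5 and C9-C5 break. C5 and O7 leave as carbon monoxide, and C5-O7 rises to a triple bond. C6-C8 rises to a double bond, C2-C9 rises to a double bond, and C8-C2 drops to a single bond. The formyl and phenyl groups end up on the two inner carbons of the diene `O=CC1=CCCC=C1c1ccccc1`.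

How hard should this be? From the structures one would expect the one-carbon bridge to be costly to keep. The forecaster reasoned that the very strong triple bond of carbon monoxide would help pay for the two breaking bonds. It expected part of the conjugation of the diene with the aldehyde and phenyl groups to be felt at the transition state. The forecaster expected these features to make the step easy. The forecaster expected a clearly downhill reaction because a bridge would be traded for a conjugated diene and carbon monoxide.

How high is the barrier in the calculation? Energies are given in electronic energy at ωB97M-V/def2-TZVP//B3LYP-D3(BJ)/def2-SVP in the gas phase, unless something else is named, and a barrier is counted from the reactant at its lowest located minimum. The step has a barrier of 37.9 kcal/mol in electronic energy above the reactant at its lowest located minimum at ωB97M-V/def2-TZVP//B3LYP-D3(BJ)/def2-SVP in the gas phase. The blind forecast of 32.0 kcal/mol for the barrier in electronic energy above the reactant at its lowest located minimum at ωB97M-V/def2-TZVP//B3LYP-D3(BJ)/def2-SVP in the gas phase was 5.9 kcal/mol too low.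

What does the same saddle point look like in other kinds of energy? With the zero-point term included, the step shows a barrier of 35.2 kcal/mol in electronic energy with zero-point energy above the reactant at its lowest located minimum at ωB97M-V/def2-TZVP//B3LYP-D3(BJ)/def2-SVP in the gas phase. Enthalpy gives a barrier of 35.7 kcal/mol in enthalpy above the reactant at its lowest located minimum at ωB97M-V/def2-TZVP//B3LYP-D3(BJ)/def2-SVP in the gas phase. The free energy of activation is the difference in Gibbs free energy between the saddle point and the reactant, the quantity that enters a rate expression. The harmonic treatment gives a barrier of 34.3 kcal/mol in free energy (harmonic, 1 atm) above the reactant at its lowest located minimum at ωB97M-V/def2-TZVP//B3LYP-D3(BJ)/def2-SVP in the gas phase. Treating the low modes after Grimme brings a barrier of 34.7 kcal/mol in free energy (low modes after Grimme, 1 atm) above the reactant at its lowest located minimum at ωB97M-V/def2-TZVP//B3LYP-D3(BJ)/def2-SVP in the gas phase.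

What of the standard state? The harmonic treatment then shows a barrier of 34.3 kcal/mol in free energy (harmonic, 1 M) above the reactant at its lowest located minimum at ωB97M-V/def2-TZVP//B3LYP-D3(BJ)/def2-SVP in the gas phase. The treatment after Grimme shows a barrier of 34.7 kcal/mol in free energy (low modes after Grimme, 1 M) above the reactant at its lowest located minimum at ωB97M-V/def2-TZVP//B3LYP-D3(BJ)/def2-SVP in the gas phase.

Where does the step lead? The step shows a reaction energy of 10.9 kcal/mol in electronic energy between the minima at the two ends of the path at B3LYP-D3(BJ)/def2-SVP in the gas phase. The path has a reaction energy of 8.1 kcal/mol in electronic energy between the minima at the two ends of the path at ωB97M-V/def2-TZVP//B3LYP-D3(BJ)/def2-SVP in the gas phase. The two sides show a reaction energy of 10.1 kcal/mol in electronic energy between the separate, relaxed molecules of the two sides at ωB97M-V/def2-TZVP//B3LYP-D3(BJ)/def2-SVP in the gas phase. The blind forecast of -15.0 kcal/mol for the reaction energy in electronic energy between the separate, relaxed molecules of the two sides at ωB97M-V/def2-TZVP//B3LYP-D3(BJ)/def2-SVP in the gas phase was 25.1 kcal/mol too low.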